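The forecaster thought at once of a hydroxymethyl group that would have to hop along a three-atom unit. I take that as my opening move too, and I write the reaction down: `C=[C:6](/[C:5](C)=[N:7]/C)[CH2:9]O>>C=[C:6]=[C:5](C)[N:7](C)[CH2:9]O`.

I read the drawn structures myself. In the reactant `C=[C:6](/[C:5](C)=[N:7]/C)[CH2:9]O`, C9 carries the hydroxyl group and is bonded to C6. C6 is bonded to C5, and C5 is double-bonded to N7. In the product `C=[C:6]=[C:5](C)[N:7](C)[CH2:9]O`, C9 sits on N7. So C9-C6 breaks and C9-N7 forms. C5-C6 rises to a double bond. C5-N7 drops to a single bond. No hydrogen changes its place. The reacting atoms C9, C6, C5 and N7 make a ring of four at the transition state.

Now the forecast, step by step. The forecaster reasoned that a saturated carbon bridging both termini of such a unit is electronically disfavoured. It reasoned that the bridging carbon would therefore be weakly bound on both sides, so both changing bonds should be stretched. The forecaster thought the hydroxyl group on C9 could help a partly cationic migrating carbon. It thought the nitrogen lone pair could help where the new bond forms, but it expected neither to remove the basic penalty. From this the forecaster concluded that the barrier should be high. It judged the product to be somewhat above the reactant in energy, which should pull the transition state toward the product side. The forecaster argued that the even bridging would offset this pull, and it guessed a central transition state. For the distances it expected the breaking bond to be a little longer than the forming one.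

I turn to the geometry. The calculation gives 2.20 Å for C9-N7 and 2.39 Å for C9-C6 at the transition state.

How far has each bond changed there? I fix the terms: by bond order is meant the Wiberg bond order in the IAO basis, by charge the IAO charge, at B3LYP-D3(BJ)/def2-SVP on the data set's geometries. The saddle point shows a C9-N7 bond order of 0.32 at the transition state and a C9-C6 bond order of 0.39. On the share of each change: C9-N7 stands at 32% of its change in bond order, and C9-C6 stands at 61% of its change in bond order. On the two compared: at the transition state, C9-C6 is further along than C9-N7. On the mean: on average the two forming and breaking bonds stand at 46% of their change in bond order at the transition state. The calculation also gives a synchronicity of 0.68 at the transition state.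

I look at the two bonds inside the unit. The calculation gives a C5-C6 bond order of 1.21 at the transition state and a C5-N7 bond order of 1.66. For the charges it gives C9 with a charge of 0.03 e, C6 with a charge of -0.25 e and N7 with a charge of -0.24 e.

Now I need energies, and I state the convention: the level is B3LYP-D3/TZVP in the gas phase and the energies are given in electronic energy, unless something else is named; a barrier is counted from the reactant as the data set optimised it on its own. The RGD1 data set gives the energies, at B3LYP-D3/TZVP; ours, on the set's geometries, are the bond orders and charges, at B3LYP-D3(BJ)/def2-SVP; the set assigned the saddle point to this reaction with a trained classifier, and it reports no path followed from it at a DFT level.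

How high is the climb? The calculation gives a barrier in electronic energy at B3LYP-D3/TZVP in the gas phase (above the reactant as the data set optimised it on its own) that comes to 88.2 kcal/mol. Between the two sides it gives a 22.4 kcal/mol reaction energy in electronic energy at B3LYP-D3/TZVP in the gas phase (between the molecules of the two sides, each as the data set optimised it on its own). For the way back it gives a reverse barrier in electronic energy at B3LYP-D3/TZVP in the gas phase (above the product as the data set optimised it on its own) that comes to 65.8 kcal/mol.

I go through the verdicts one at a time. On the forming bond: the blind forecast of 2.10 Å for C9-N7 at the transition state came out 0.10 Å too short, which counts as a hit. On the breaking bond: the forecast of 2.20 Å for C9-C6 came out 0.19 Å too short. On the position of the transition state: the blind forecast that the transition state would be central holds: the transition state is central. On the barrier: the blind forecast of 50.0 kcal/mol for the barrier in electronic energy at B3LYP-D3/TZVP in the gas phase (above the reactant as the data set optimised it on its own) came out 38.2 kcal/mol too low.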